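`CC(C)/[CH:1]=[S+:8]/[O-:2].C[C:9]#[CH:5]`

An isopropyl group sits on C1 of `CC(C)/[CH:1]=[S+:8]/[O-:2]`, and C1 carries one hydrogen besides. Sulfur S8 stands between C1 and O2, with the formal positive charge on S8 and the formal negative charge on O2. The partner `[CH:5]#[C:9]C` has a triple bond between C9 and C5, a methyl group on C9 and a bare hydrogen on C5. The two ends of the three-atom unit, C1 and O2, each take up one alkyne carbon. Two bonds form, and the five-membered ring that closes holds C1, S8, O2 and both alkyne carbons. On either route C1-S8 drops to a single bond, and the alkyne carbons end up joined by a double bond.

The fork lies in the pairing. On the substituted carbon at carbon path, C1-C9 forms and O2-C5 forms: `CC(C)/[CH:1]=[S+:8]/[O-:2].C[C:9]#[CH:5]>>CC(C)[C@@H:1]1[S:8][O:2][CH:5]=[C:9]1C`. Its product `C[C:9]1=[CH:5][O:2][S:8][C@H:1]1C(C)C` has the methyl group and the isopropyl group on neighbouring ring atoms, with C5 bonded to O2. On the substituted carbon at oxygen path, C1-C5 forms and O2-C9 forms: `CC(C)/[CH:1]=[S+:8]/[O-:2].C[C:9]#[CH:5]>>CC(C)[C@H:1]1[S:8][O:2][C:9](C)=[CH:5]1`. Its product `C[C:9]1=[CH:5][C@@H:1](C(C)C)[S:8][O:2]1` has the methyl group on the ring carbon bonded to O2, and C5 stands between the two groups.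

The forecaster reasoned from two considerations about this pairing. The forecaster argued that joining C1 to C9 would force the isopropyl group and the methyl group toward one another across the forming carbon-carbon bond. That approach would raise the transition state, and joining C1 to C5 would keep the two groups on non-adjacent ring positions. The methyl group would then stand next to oxygen with nothing large beside it. The forecaster reasoned that the terminal carbon C5 would carry the larger frontier coefficient and would be the more nucleophilic and more accessible end. The forecaster thought that C1 would seek a carbon partner, and that the carbon-carbon bond would be the more stabilizing interaction. The forecaster expected that the substituted carbon at oxygen path would have the lower barrier. The forecaster judged that a lone methyl group on the alkyne would leave the gap between the two barriers clear but limited.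

Energies are given in electronic energy at ωB97M-V/def2-TZVP//B3LYP-D3(BJ)/def2-SVP in the gas phase, unless something else is named, and a barrier is counted from the separated molecules. On the ranking of the two paths, the blind forecast that the substituted carbon at oxygen path would have the lower barrier holds: the barrier in electronic energy above the separated molecules at ωB97M-V/def2-TZVP//B3LYP-D3(BJ)/def2-SVP in the gas phase on the substituted carbon at oxygen path, 20.9 kcal/mol, is lower than that on the substituted carbon at carbon path, 24.5 kcal/mol. The blind forecast of 2.5 kcal/mol for the gap by which the substituted carbon at oxygen path would lie below the other, both barriers taken in electronic energy above the separated molecules at ωB97M-V/def2-TZVP//B3LYP-D3(BJ)/def2-SVP in the gas phase, came out 1.1 kcal/mol too small, which counts as a hit.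

The transition states themselves come next. Both hold the reacting atoms in a ring of five atoms. For this comparison, charges are IAO charges and bond orders are Wiberg bond orders in the IAO basis, at B3LYP-D3(BJ)/def2-SVP. Two bonds are in the making at each saddle point, and their bond orders tell how far each has come. C1-C9 stands at 33% of its change in bond order at the transition state of the substituted carbon at carbon path, and O2-C5 stands at 28% of its change in bond order. C1-C9 and O2-C5 are about equally far along at the transition state of the substituted carbon at carbon path. On the other path, C1-C5 stands at 38% of its change in bond order at the transition state of the substituted carbon at oxygen path, and O2-C9 stands at 22% of its change in bond order. The transition state is early in both paths.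

Between the two saddle points lies a gap: the barrier in electronic energy above the separated molecules at ωB97M-V/def2-TZVP//B3LYP-D3(BJ)/def2-SVP in the gas phase of the substituted carbon at carbon path lies 3.6 kcal/mol above that of the substituted carbon at oxygen path. The substituted carbon at oxygen path is favoured over the substituted carbon at carbon path, of the paths computed. The products differ as well: the reaction energy in electronic energy between the separate, relaxed molecules of the two sides at ωB97M-V/def2-TZVP//B3LYP-D3(BJ)/def2-SVP in the gas phase on the substituted carbon at carbon path, -50.9 kcal/mol, is higher than that on the substituted carbon at oxygen path, -54.2 kcal/mol. A second pair of barriers comes from the level of the geometries: the barrier in electronic energy above the separated molecules at B3LYP-D3(BJ)/def2-SVP in the gas phase on the substituted carbon at carbon path, 13.8 kcal/mol, is higher than that on the substituted carbon at oxygen path, 10.7 kcal/mol.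

Now to the charges at the two saddle points, atom by atom. At the carbon terminus, the charge on C1 at the transition state of the substituted carbon at oxygen path, -0.26 e, and that at the transition state of the substituted carbon at carbon path, -0.28 e, are about the same. The alkyne carbons carry a charge of -0.07 e on C9 at the transition state of the substituted carbon at carbon path and a charge of -0.13 e on C5. Across the fork they carry a charge of -0.26 e on C5 at the transition state of the substituted carbon at oxygen path and a charge of 0.07 e on C9. At the oxygen terminus, the charge on O2 at the transition state of the substituted carbon at carbon path, -0.69 e, is more positive than that at the transition state of the substituted carbon at oxygen path, -0.74 e. Does the charge on O2 at the transition state go along with the barrier in this pair? In this pair the lower barrier in electronic energy above the separated molecules at ωB97M-V/def2-TZVP//B3LYP-D3(BJ)/def2-SVP in the gas phase goes with the more negative charge on O2 at the transition state.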